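Take the step as drawn: `CC/[CH:9]=[CH:4]/[C:1](C)=[CH2:2].NC(=O)[CH:5]=[CH2:6]>>CC[C@@H:9]1[CH:4]=[C:1](C)[CH2:2][C@@H:5](C(N)=O)[CH2:6]1`. C9 carries an ethyl group and C1 carries a methyl group, while C2 is a methylene end and C4 bears hydrogen. On the other molecule, C5 carries the carbamoyl group and C6 is a methylene end. The new bonds C2-C5 and C9-C6 form. C2-C1, C4-C9 and C5-C6 each drop to a single bond, and C1-C4 rises to a double bond. The product as drawn holds a six-membered ring. The step drawn here, read from left to right, is a Diels-Alder reaction. The saddle point under study is exo, with the amide carbonyl group s-cis to the reacting C5-C6 double bond.

What has to be known before anyone quotes a barrier for this step? Which kind of energy is meant, and counted from where? For a start, the level is ωB97M-V/def2-TZVP//B3LYP-D3(BJ)/def2-SVP in the gas phase, the energies are given in electronic energy and a barrier is counted from the separated molecules, unless something else is named. On that convention the calculation gives a barrier of 18.1 kcal/mol in electronic energy above the separated molecules at ωB97M-V/def2-TZVP//B3LYP-D3(BJ)/def2-SVP in the gas phase.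

Is a bare electronic energy enough? With zero-point energy included, the figure is a barrier of 19.5 kcal/mol in electronic energy with zero-point energy above the separated molecules at ωB97M-V/def2-TZVP//B3LYP-D3(BJ)/def2-SVP in the gas phase. What of heat? The enthalpy of activation is the enthalpy of the saddle point minus the enthalpy of the reactants at the chosen temperature. The computed value is a barrier of 19.0 kcal/mol in enthalpy above the separated molecules at ωB97M-V/def2-TZVP//B3LYP-D3(BJ)/def2-SVP in the gas phase. The next demand is free energy. The harmonic treatment yields a barrier of 31.9 kcal/mol in free energy (harmonic, 1 atm) above the separated molecules at ωB97M-V/def2-TZVP//B3LYP-D3(BJ)/def2-SVP in the gas phase. Does the handling of the low modes matter? With the low modes after Grimme, the count is a barrier of 32.9 kcal/mol in free energy (low modes after Grimme, 1 atm) above the separated molecules at ωB97M-V/def2-TZVP//B3LYP-D3(BJ)/def2-SVP in the gas phase. And the standard state? Changing it in that same treatment brings a barrier of 31.0 kcal/mol in free energy (low modes after Grimme, 1 M) above the separated molecules at ωB97M-V/def2-TZVP//B3LYP-D3(BJ)/def2-SVP in the gas phase. The harmonic counterpart is a barrier of 30.0 kcal/mol in free energy (harmonic, 1 M) above the separated molecules at ωB97M-V/def2-TZVP//B3LYP-D3(BJ)/def2-SVP in the gas phase.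

All of these count from the separated molecules. Yet the two partners also have a complex at the reactant end of the path, a starting point of its own. From that minimum, the calculation gives a barrier of 20.6 kcal/mol in electronic energy above the complex of the two partners at ωB97M-V/def2-TZVP//B3LYP-D3(BJ)/def2-SVP in the gas phase. The free energy with low modes after Grimme, from the same zero, comes to a barrier of 23.2 kcal/mol in free energy (low modes after Grimme, 1 atm) above the complex of the two partners at ωB97M-V/def2-TZVP//B3LYP-D3(BJ)/def2-SVP in the gas phase. How far apart do the two zeros lie? Counted from the complex of the two partners the barrier in electronic energy at B3LYP-D3(BJ)/def2-SVP in the gas phase is 3.8 kcal/mol higher than counted from the separated molecules. One caution: in a basis of this size each partner borrows the other's basis functions once the two are close, which lowers the complex and the transition state by a few kcal/mol against the separated molecules (basis-set superposition).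

Where does the step lead? The step shows a -38.7 kcal/mol reaction energy in electronic energy between the minima at the two ends of the path at ωB97M-V/def2-TZVP//B3LYP-D3(BJ)/def2-SVP in the gas phase. The path also shows a -36.1 kcal/mol reaction energy in electronic energy between the minima at the two ends of the path at B3LYP-D3(BJ)/def2-SVP in the gas phase.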